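Take the step as drawn, `C[Si](C)(C)O[C:5](=[CH2:7])[N-:3][N+:8]#[C:4]C>>C[Si](C)(C)O[C:5]1=[N:3][N:8]=[C:4](C)[CH2:7]1`, and start with what sits on the reacting atoms.

The step drawn here, read from left to right, is a 1,5-electrocyclisation of an N-vinyl nitrile imine.

What do you see at the left-hand end of the reactant? C7 is a methylene end, carrying two hydrogens and a double bond to C5. C5 carries a trimethylsilyloxy group through its oxygen, and it is also bonded to N3. N3 bears the formal negative charge and no other group, and it is joined to N8. N8 bears the formal positive charge and a triple bond to C4. And the other end? C4 carries one methyl group, the only substituent at that end of the chain. Read along the chain and you have five atoms in a row: C7, C5, N3, N8, C4, with a formal charge on each of the two nitrogens and a neutral molecule overall. The trimethylsilyloxy group stays on C5 and the methyl group stays on C4.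

Now, which bonds change? The two ends of the chain meet: C4-C7 is the one new bond. C5-C7 drops to a single bond. N3-C5 rises to a double bond. C4-N8, drawn as a triple bond, drops to a double bond. N3-N8 is drawn as a single bond on both sides. No atom leaves and no hydrogen moves, so the product is an isomer of the reactant. What is new in it? A five-membered ring made of C4, C7, C5, N3 and N8, holding two carbon-nitrogen double bonds and no formal charges, with C7 now a methylene link between C4 and C5.

On geometries from B3LYP-D3(BJ)/def2-SVP throughout: electronic energies in the gas phase, with barriers from the reactant at its lowest located minimum.

This step's barrier reads 16.7 kcal/mol at M06-2X/def2-TZVP and 13.0 kcal/mol at ωB97M-V/def2-TZVP, a move by -3.7 kcal/mol.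

Of its class 52 steps are computed alike: for them that move has a median of -4.8 kcal/mol, and eight of ten lie between -5.1 kcal/mol and -3.7 kcal/mol: this step lies at the upper edge of that span.

What to allow for on a next step of this class computed alike: 1.1 kcal/mol around the barrier at M06-2X/def2-TZVP with the class's median added, as in eight of ten or more of these steps.

For this step too the sum came within the allowance: 11.9 kcal/mol, 1.1 kcal/mol from its barrier at ωB97M-V/def2-TZVP; with nothing added the two barriers lie 3.7 kcal/mol apart; this step is itself among the 52 steps counted.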